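The ring of reacting atoms at the saddle point of `C[CH:4]=[N+:2]=[N-:3].CS[C:9](C)=[CH2:1]>>CS[C@@:9]1(C)[C@@H:4](C)[N:2]=[N:3][CH2:1]1` has five members: C4, N2, N3, C1 and C9. As drawn, from left to right, this step is a 1,3-dipolar cycloaddition of a diazo compound to an alkene.

Start with the drawing. C4 carries a methyl group and a hydrogen, C9 carries a methyl group and a methylthio group, and C1 is the methylene end of the alkene. Two bonds form, C4-C9 and N3-C1. C4-N2 drops to a single bond, and C9-C1 drops to a single bond as well.

Anyone planning to combine these two molecules has two plain questions. How high is the barrier, and how far does that number depend on the level used? How much energy does the whole step release at each level?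

The structures come from B3LYP-D3(BJ)/def2-SVP: the saddle point and the minima on both sides were optimised there, and every other level is a single point on those structures. From here on, unless the sentence names something else, read every energy as electronic energy at B3LYP-D3(BJ)/def2-SVP in the gas phase and every barrier as measured from the separated molecules.

The calculation gives a barrier of 12.1 kcal/mol in electronic energy above the separated molecules at B3LYP-D3(BJ)/def2-SVP in the gas phase. For the whole step, the same structures yield a reaction energy that comes to -32.3 kcal/mol in electronic energy between the separate, relaxed molecules of the two sides at B3LYP-D3(BJ)/def2-SVP in the gas phase.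

The next level to try carries the same functional name in its first part. On the saddle point it brings a barrier of 19.4 kcal/mol in electronic energy above the separated molecules at B3LYP/6-31G(d)//B3LYP-D3(BJ)/def2-SVP in the gas phase. Across the step it brings a reaction energy that comes to -27.0 kcal/mol in electronic energy between the separate, relaxed molecules of the two sides at B3LYP/6-31G(d)//B3LYP-D3(BJ)/def2-SVP in the gas phase. Set against B3LYP-D3(BJ)/def2-SVP, B3LYP/6-31G(d)//B3LYP-D3(BJ)/def2-SVP raises the barrier, counted from the separated molecules, by 7.3 kcal/mol; both barriers are in electronic energy in the gas phase.

Now comes another functional with another basis set, on the same structures. This single point brings a barrier of 13.9 kcal/mol in electronic energy above the separated molecules at PBE0-D3(BJ)/def2-TZVP//B3LYP-D3(BJ)/def2-SVP in the gas phase. For the step as a whole there is a reaction energy that comes to -37.3 kcal/mol in electronic energy between the separate, relaxed molecules of the two sides at PBE0-D3(BJ)/def2-TZVP//B3LYP-D3(BJ)/def2-SVP in the gas phase. Set against B3LYP-D3(BJ)/def2-SVP, PBE0-D3(BJ)/def2-TZVP//B3LYP-D3(BJ)/def2-SVP raises the barrier, counted from the separated molecules, by 1.8 kcal/mol; both barriers are in electronic energy in the gas phase.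

Two levels remain, each again a single point on the same saddle point and minima. The first of them has a barrier of 18.8 kcal/mol in electronic energy above the separated molecules at ωB97X-D/def2-TZVP//B3LYP-D3(BJ)/def2-SVP in the gas phase. Its figure for the whole step is a reaction energy that comes to -34.8 kcal/mol in electronic energy between the separate, relaxed molecules of the two sides at ωB97X-D/def2-TZVP//B3LYP-D3(BJ)/def2-SVP in the gas phase. Set against B3LYP-D3(BJ)/def2-SVP, ωB97X-D/def2-TZVP//B3LYP-D3(BJ)/def2-SVP raises the barrier, counted from the separated molecules, by 6.7 kcal/mol; both barriers are in electronic energy in the gas phase.

The remaining level has a barrier of 15.9 kcal/mol in electronic energy above the separated molecules at ωB97M-V/def2-TZVP//B3LYP-D3(BJ)/def2-SVP in the gas phase. Across the step it has a reaction energy that comes to -38.4 kcal/mol in electronic energy between the separate, relaxed molecules of the two sides at ωB97M-V/def2-TZVP//B3LYP-D3(BJ)/def2-SVP in the gas phase. Set against B3LYP-D3(BJ)/def2-SVP, ωB97M-V/def2-TZVP//B3LYP-D3(BJ)/def2-SVP raises the barrier, counted from the separated molecules, by 3.8 kcal/mol; both barriers are in electronic energy in the gas phase.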